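`C/[N+:6]([CH2-:3])=[CH:4]/C.CC[C:5]#[C:7]C>>CC[C:5]1=[C:7](C)[CH2:3][N:6](C)[C@@H:4]1C`

`C/[N+:6]([CH2-:3])=[CH:4]/[C:2](C)=O.CC[C:5]#[C:7]C>>CC[C:5]1=[C:7](C)[CH2:3][N:6](C)[C@H:4]1[C:2](C)=O`

Read from left to right, both reactions drawn here are of one class: each is a 1,3-dipolar cycloaddition of an azomethine ylide to an alkyne.

The single change between the two structures is the group on C4: a methyl group in the methyl member, and in the acetyl member an acetyl group attached through its carbonyl carbon C2. All else is common to both reactions. Each ylide is built on C3, N6 and C4: C3 is a methylene end with a formal negative charge, N6 carries a formal positive charge and a methyl group, and C4 holds one hydrogen and is joined to N6 by a double bond. The partner in both reactions is one alkyne, whose triple bond C5-C7 carries an ethyl group on C5 and a methyl group on C7. Two bonds form, C4-C5 and C3-C7, and no bond breaks as drawn. C5-C7 is a double bond in the product, and C4-N6 is a single bond there. The varied group sits directly on a reacting atom, one that gains a bond in the reaction. Each product is a neutral five-membered ring of N6, C3, C7, C5 and C4, with a methyl group on N6 and the double bond inside the ring. C4 is a stereocentre there, holding a hydrogen and the varied group.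

A gap is called only where it is larger than 1.0 kcal/mol; every barrier below is computed at B3LYP-D3(BJ)/def2-SVP in the gas phase; one set of geometries, from B3LYP-D3(BJ)/def2-SVP, serves both kinds of energy, and the harmonic frequencies come from there too; either member's barrier starts from the separated molecules; a free energy here means 298.15 K and an ideal gas at 1 atm for every molecule; two freely moving molecules have become one body at the saddle point, which trades translation and rotation for vibration, and the free energy counts this trade where the electronic energy does not. In electronic energy the calculation gives 2.1 kcal/mol for the methyl member and 5.7 kcal/mol for the acetyl member; the methyl member's is the lower by 3.6 kcal/mol. For the methyl member the barrier in free energy is 18.2 kcal/mol, for the acetyl member it is 21.1 kcal/mol, a gap of 2.9 kcal/mol with the methyl member as the lower. With the change of the kind of energy the methyl member's barrier moves by +16.1 kcal/mol and the acetyl member's by +15.4 kcal/mol; the gap between the two, counted as the acetyl member's barrier less the methyl member's, changes from +3.6 kcal/mol to +2.9 kcal/mol, by 0.7 kcal/mol. Taking the counted pairs of the class together, 32 pairs of 41 reactions, barriers move by 13.5 kcal/mol in the median, gaps by 0.5 kcal/mol, each taken without its sign; in eight of ten pairs the gap moves by 1.2 kcal/mol at most; 16 of the pairs have a gap that is called in electronic energy: in free energy the order is kept in 14 of these, turned round in none and too close to call in 2; this pair is among those counted. If a further pair of this class is in question, the gap in free energy is estimated as the gap in electronic energy, plus or minus 1.2 kcal/mol in eight cases of ten; the barriers themselves move at least twice as far: 13.5 kcal/mol in the median against 0.5 kcal/mol; the 1.2 kcal/mol comes from the spread of the gaps' moves and says nothing of the error of the harmonic treatment. This pair's gap moves by 0.7 kcal/mol, within the allowance of 1.2 kcal/mol; and the order stands: the lower barrier is the methyl member's in electronic energy and in free energy.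

How often such an estimate holds was counted on some computed cases of the class; for further cases it may hold less often.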